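`c1cc([C:3]2=[CH:4][CH:1]=[CH:8]C[CH2:6]2)ccn1`

Bonds to make and break, H6-C8 and H6-C6, both read straight off the drawing: `c1cc([C:3]2=[CH:4][CH:1]=[CH:8]C[CH2:6]2)ccn1>>c1cc([C:3]2=[CH:6]C[CH2:8][CH:1]=[CH:4]2)ccn1`. As drawn, from left to right, this step is a [1,5]-sigmatropic hydrogen shift.

Note to self, reactant: a ring of six carbons with two carbon-carbon double bonds, C3-C4 and C1-C8, joined through the single bond C4-C1. C3 carries the only substituent, a pyridine ring attached through the carbon opposite its nitrogen, and C3 has no hydrogen of its own. C4, C1 and C8 each carry one hydrogen. C6 is the saturated ring neighbour of C3 and carries two hydrogens, H6 and a second one. The one ring atom with no label is a methylene carbon, bonded to both C6 and C8, and it closes the ring. Read the labelled ring carbons as a chain: C6, C3, C4, C1, C8. H6 sits on the C6 end, and the C8 end is the one that receives it.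

The changes, then. One bond breaks, H6-C6, and one forms, H6-C8. Along the chain the double bonds change places: C6-C3 rises to a double bond, C4-C1 rises to a double bond, C3-C4 drops to a single bond, and C1-C8 drops to a single bond. The pyridine ring and the unlabelled methylene carbon have no bond in this list.

New in the product: the ring's double bonds are C6-C3 and C4-C1, C8 is now a methylene carbon bearing the former H6 and a second hydrogen, C6 bears one hydrogen, and the pyridine ring on C3 now stands at an inner carbon of the new diene.

B3LYP-D3(BJ)/def2-SVP, gas phase, for energies, geometries and harmonic frequencies alike; in this class one molecule passes through the saddle point, and both barriers count from the reactant at its lowest located minimum. Vibrations keep half a quantum each even at absolute zero: the zero-point energy; its change on the way to the saddle point goes into the barrier. A correction of -3.5 kcal/mol leads from 44.5 kcal/mol in electronic energy to 41.0 kcal/mol with zero-point energy. Four in five of 610 counted reactions of the class show a correction from -3.5 kcal/mol to -2.4 kcal/mol, median -3.0 kcal/mol. Taking 3.0 kcal/mol off the electronic barrier of each of these reactions gave the one with zero-point energy to within 0.6 kcal/mol in at least four cases in five: the margin to keep. 44.5 kcal/mol less 3.0 kcal/mol leaves 41.5 kcal/mol; computed: 41.0 kcal/mol; the gap, 0.5 kcal/mol, lies inside the margin.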